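`CC(=O)[CH:2]=[N+:6]=[N-:1].c1coc([C:3]#[N:7])n1`

One group changes between these two reactions: the group on C3, which is oxazol-2-yl in one member and propyl in the other. Everything else stays the same, including the partner `CC(=O)[CH:2]=[N+:6]=[N-:1]`, a diazo ketone with an acetyl group on C2. The oxazol-2-yl member is drawn as `CC(=O)[CH:2]=[N+:6]=[N-:1].c1coc([C:3]#[N:7])n1>>CC(=O)[C@@H:2]1[N:6]=[N:1][N:7]=[C:3]1c1ncco1`, and the propyl member as `CC(=O)[CH:2]=[N+:6]=[N-:1].CCC[C:3]#[N:7]>>CCC[C:3]1=[N:7][N:1]=[N:6][C@H:2]1C(C)=O`.

Read the drawings from left to right. The oxazol-2-yl group is a ring of five atoms, joined through the carbon that stands between its oxygen and its nitrogen. The propyl group is a plain chain of three carbons. In both reactions C2-C3 forms and N1-N7 forms, and these two new bonds close a ring of C2, N6, N1, N7 and C3. C2-N6 drops to a single bond, and C3-N7 drops to a double bond. The varied group therefore sits directly on a reacting atom, one that gains a new bond in this step.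

That leaves several open questions for a chemist holding the two drawings. How high is the barrier in each member? How far have the two new bonds come at the top? What charge does C3 carry there? Where does each step end?

Start with the barrier. For the energies, energies are given in electronic energy at ωB97M-V/def2-TZVP//B3LYP-D3(BJ)/def2-SVP in the gas phase, unless something else is named, and a barrier is counted from the separated molecules. In the calculation, from the oxazol-2-yl member to the propyl member the barrier in electronic energy above the separated molecules at ωB97M-V/def2-TZVP//B3LYP-D3(BJ)/def2-SVP in the gas phase goes up by 5.1 kcal/mol, from 20.5 kcal/mol to 25.6 kcal/mol.

Now look at the transition states, one member beside the other. Here, charges are IAO charges and bond orders are Wiberg bond orders in the IAO basis, at B3LYP-D3(BJ)/def2-SVP. For the position along the path, the transition state is early in both members. The group stands on C3, and the new bond at that atom is C2-C3. For the oxazol-2-yl member, the optimised structure settles how its two new bonds compare: C2-C3 is further along than N1-N7 at the transition state of the oxazol-2-yl member. Setting the two members side by side, the two members are about the same in the share of its change in bond order that C2-C3 has made, the share of its change in bond order that N1-N7 has made, the charge on C2, the charge on N1 and the charge on N7, all at the transition state.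

What about C3 itself, the atom that carries the group? At this atom, the charge on C3 at the transition state of the propyl member, 0.09 e, is more positive than that at the transition state of the oxazol-2-yl member, 0.06 e.

Then comes the far end of the step, with the new ring closed and both partners used up. For the two products, the reaction energy in electronic energy between the separate, relaxed molecules of the two sides at ωB97M-V/def2-TZVP//B3LYP-D3(BJ)/def2-SVP in the gas phase for the oxazol-2-yl member, -12.5 kcal/mol, is lower than that for the propyl member, -6.7 kcal/mol.

The two members also come with a second pair of barriers: the barrier in electronic energy above the separated molecules at B3LYP-D3(BJ)/def2-SVP in the gas phase for the oxazol-2-yl member, 17.6 kcal/mol, is lower than that for the propyl member, 21.5 kcal/mol.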